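Start with me at the reactant end of the path, and put the labelled structure in front of you: `C/[N:2]=[C:1](\C)[O:7][c:6]1ccccc1C(=O)C(F)(F)F`. Here is the reaction as drawn, with labels on the reacting atoms: `C/[N:2]=[C:1](\C)[O:7][c:6]1ccccc1C(=O)C(F)(F)F>>C[N:2]([C:1](C)=[O:7])[c:6]1ccccc1C(=O)C(F)(F)F`. As drawn, from left to right, this step is a Chapman rearrangement.

Read the left side with me. C1 carries a methyl group, a double bond to N2 and a single bond to O7. N2 carries a methyl group of its own. O7 joins C1 to C6, and C6 belongs to a six-membered ring of carbon atoms. The ring carbon next to C6 bears a ketone group, and the carbonyl carbon of that ketone holds a trifluoromethyl group.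

Now the right side. N2 has three single bonds: to its methyl group, to C1 and to C6. C1 keeps its methyl group and has a double bond to O7, and O7 has no other partner. The ketone group and the trifluoromethyl group stay as they were, on the same ring carbon. N2 and O7 stay attached to C1 on both sides of the arrow, and C6 passes from O7 to N2. Bond by bond, C6-N2 forms and C6-O7 breaks. O7-C1 rises to a double bond, and C1-N2 drops to a single bond.

Two conventions, and then we walk the path. Unless something else is named, an energy here is an electronic energy at B3LYP-D3(BJ)/def2-SVP in the gas phase, and a barrier is counted from the minimum at the reactant end of the path. The bond orders are of Wiberg's kind, in the IAO basis.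

Keep your eyes on C6, N2 and O7. 3% into the stretch of the path in which the bonds change, the electronic energy at B3LYP-D3(BJ)/def2-SVP in the gas phase stands at 15.3 kcal/mol above the minimum at the reactant end of the path; C6-N2 is 2.23 Å long (bond order 0.07), C6-O7 is 1.40 Å long (0.96).

Where does the transition state lie? The transition state comes at 44% of the stretch of the path in which the bonds change. Judged by how far the bond changes have come, the transition state is central. How high is it? In the calculation, the climb to it comes to a 30.2 kcal/mol barrier in electronic energy above the minimum at the reactant end of the path at B3LYP-D3(BJ)/def2-SVP in the gas phase. Beside it stands a 30.4 kcal/mol barrier in electronic energy above the minimum at the reactant end of the path at ωB97M-V/def2-TZVP//B3LYP-D3(BJ)/def2-SVP in the gas phase.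

Do C6-N2 and C6-O7 change together, or one after the other? Along the path C6-N2 changes before C6-O7. Along the path the bonds change in one stage. Which of the two has come further at the transition state? At the transition state, C6-N2 is further along than C6-O7.

Now look at C6-N2 and C6-O7 once more. 50% into the stretch of the path in which the bonds change, the electronic energy at B3LYP-D3(BJ)/def2-SVP in the gas phase stands at 29.7 kcal/mol above the minimum at the reactant end of the path; C6-N2 is 1.69 Å long (bond order 0.66), C6-O7 is 1.59 Å long (0.68). The point at 50% of that stretch is not the path's end: its energy stands 47.7 kcal/mol above the minimum at the product end of the path. The step has a reaction energy in electronic energy between the minima at the two ends of the path at B3LYP-D3(BJ)/def2-SVP in the gas phase that comes to -18.0 kcal/mol.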